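What has to happen to the bonds in `C[N+:1](C)([C@@H:5](c1ccccc1Cl)[CH:8]=[CH2:4])[O-:9]>>C[N:1](C)[O:9][CH2:4]/[CH:8]=[CH:5]/c1ccccc1Cl`?

C4-O9 has to be made and C5-N1 has to be broken. As drawn, from left to right, this step is a [2,3]-Meisenheimer rearrangement of an allylic amine oxide. The reactant is an amine oxide: N1 carries a formal positive charge and bears two methyl groups, O9 and C5, while O9 carries a formal negative charge. C5 is a drawn stereocentre. Its three other partners are a hydrogen, a phenyl ring with chlorine on an ortho carbon, and C8 of a vinyl group whose far end, C4, is a methylene. The atoms O9, N1, C5, C8 and C4 make an open chain, so the new bond joins the two ends of that chain. C4-C8 drops to a single bond, and C8-C5 rises to a double bond. The product is neutral, with O9 linking N1 to C4. Its new double bond is drawn trans, with C4 and the chlorinated ring on opposite sides, and C5 is now an alkene carbon.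

The barriers told here are electronic energies, all at B3LYP-D3(BJ)/def2-SVP; a barrier is counted from the reactant at its lowest located minimum; no structure was relaxed in a solvent model: each such model acts on the gas-phase geometries as they are. For this step a barrier of 7.0 kcal/mol in the gas phase stands beside one of 8.6 kcal/mol in a conductor-like polarizable continuum model of acetonitrile: the change of medium shifts the barrier by +1.6 kcal/mol. Taking the 45 counted steps of the class together, the shifts centre on a median of +4.3 kcal/mol, with eight of ten inside +2.0 kcal/mol to +5.6 kcal/mol; this step is one of the counted; it lies below that span. As for a further step of this class, add 4.3 kcal/mol to the value in the gas phase, and the result estimates that step's barrier in the conductor-like model of acetonitrile; the margin on that is 2.3 kcal/mol, the farthest that the span runs from its median; such a margin leaves the continuum model's own error aside; the margin of this class is larger than half of its median shift (2.3 kcal/mol against 4.3 kcal/mol): in eight of ten counted steps the barrier shifts the same way, by +2.0 kcal/mol at one end and +5.6 kcal/mol at the other. On the present step 7.0 kcal/mol plus 4.3 kcal/mol comes out at 11.3 kcal/mol, and the calculation in the conductor-like model of acetonitrile has 8.6 kcal/mol; the two lie 2.7 kcal/mol apart, outside the margin; the barrier in the gas phase, left as it is, lies 1.6 kcal/mol from the value computed in the conductor-like model of acetonitrile: nearer than the rule's estimate. This step's gas-phase barrier is better taken from ωB97M-V/def2-TZVP, which on the same geometries gives 15.9 kcal/mol.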